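Student: How close did a forecast from the bare structures come to the calculation for this step?

Tutor: What the forecaster could see was the structures, the bonds that change, the level and the medium, and what it could not see was any number of the calculation. The structures are these: `[CH:1]#[N+:9][CH2-:3].CN(C)C(=O)[CH:4]=[C:8](C)C>>CN(C)C(=O)[C@@H:4]1[CH2:3][N:9]=[CH:1][C:8]1(C)C`.

As drawn, from left to right, this step is a 1,3-dipolar cycloaddition of a nitrile ylide to an alkene.

Let us read the drawing slowly. Partner A is `[CH:1]#[N+:9][CH2-:3]`, which bears C1, C3 and N9, and partner B is `C[C:8](C)=[CH:4]C(=O)N(C)C`, which bears C4 and C8. In partner A, C1 is joined to N9 by a triple bond, N9 carries a formal positive charge, and C3 carries a formal negative charge. In partner B, C4 and C8 share a double bond. C4 bears the dimethylamide group through its carbonyl carbon, and C8 bears two methyl groups. The drawing asks for two new bonds, C1-C8 and C3-C4, and C8-C4 drops to a single bond while C1-N9 drops to a double bond. The product `CN(C)C(=O)[C@@H]1CN=CC1(C)C` holds a five-membered ring.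

From these structures the forecaster reasoned that the ylide would give electrons to the double bond beside the amide. It reasoned that C3 would carry most of the electron density, a premise that is probably mistaken, as the more nucleophilic end of a simple nitrile ylide is usually the nitrile carbon, C1. On that premise it expected the open carbon C4 to take the attack from C3, so C3-C4 should be the shorter and more developed bond at the saddle point. The forecaster expected the two methyl groups on C8 to push C1 away, so C1-C8 should stay long. The forecaster thought this dipole should be very reactive. It judged the amide a mild acceptor. It expected that acceptor and the substituted double bond to raise the barrier all the same. The forecaster concluded that both partners should stay close to their separated shapes and that the transition state should be early.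

Now we can go through the calculation, one question at a time. The path has a single stage. Take the bond to the carbon with two methyl groups. The finished ring has C1-C8 at 1.53 Å at the product end of the path, and the saddle point has C1-C8 at 2.22 Å at the transition state. The forecast of 2.60 Å for C1-C8 was 0.38 Å too long.

The other new bond comes next. The ring has C3-C4 at 1.55 Å at the product end of the path, and the saddle point has C3-C4 at 2.72 Å at the transition state. The forecast of 2.15 Å for C3-C4 was 0.57 Å too short.

Next come the bond orders, and charges are IAO charges and bond orders are Wiberg bond orders in the IAO basis, at B3LYP-D3(BJ)/def2-SVP. The optimised structure has a bond order of 0.30 for C1-C8 at the transition state and a bond order of 0.17 for C3-C4. The two bonds already present in the partners carry a bond order of 1.52 for C8-C4 and a bond order of 1.51 for N9-C3. Counted as progress, C1-C8 has covered 31% of the way to its product bond order, and C3-C4 has covered 18% of the way to its product bond order. The forecast that C3-C4 would be the shorter and more developed bond does not hold. Over both bonds, the two forming bonds have made 24% of their change in bond order on average. Turning to where the saddle point sits on the path, the blind forecast that the transition state would be early holds: the saddle point is early.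

Energies enter from here on, and unless the sentence names something else, read every energy as electronic energy at ωB97M-V/def2-TZVP on geometries from B3LYP-D3(BJ)/def2-SVP in the gas phase and every barrier as measured from the separated molecules. Partner A has the HOMO of partner A at -5.8 eV at B3LYP-D3(BJ)/def2-SVP and the LUMO of partner A at -0.5 eV at B3LYP-D3(BJ)/def2-SVP. Partner B has the HOMO of partner B at -6.4 eV at B3LYP-D3(BJ)/def2-SVP and the LUMO of partner B at -0.7 eV at B3LYP-D3(BJ)/def2-SVP. Across the two partners, the gap from the HOMO of partner A to the LUMO of partner B at B3LYP-D3(BJ)/def2-SVP, 5.1 eV, is smaller than the gap from the HOMO of partner B to the LUMO of partner A at B3LYP-D3(BJ)/def2-SVP, 5.9 eV. At the saddle point, partner A has given up 0.18 e of charge at the transition state, and partner B has taken up 0.18 e of charge at the transition state.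

What does reaching that shape cost each partner? The electronic distortion energy of partner A at B3LYP-D3(BJ)/def2-SVP in the gas phase, 8.7 kcal/mol, is larger than that of partner B, 7.6 kcal/mol. Against that stands an electronic interaction energy of -13.6 kcal/mol between the two distorted partners at the transition state at B3LYP-D3(BJ)/def2-SVP in the gas phase. The step as a whole carries a -73.7 kcal/mol reaction energy at ωB97M-V/def2-TZVP//B3LYP-D3(BJ)/def2-SVP in the gas phase, in electronic energy, between the separate, relaxed molecules of the two sides.

That leaves the climb to the saddle point. One value for it is a barrier of 2.6 kcal/mol at B3LYP-D3(BJ)/def2-SVP in the gas phase, in electronic energy, above the separated molecules. The other value is a barrier of 5.5 kcal/mol at ωB97M-V/def2-TZVP//B3LYP-D3(BJ)/def2-SVP in the gas phase, in electronic energy, above the separated molecules. The blind forecast of 11.0 kcal/mol for the barrier in electronic energy above the separated molecules at ωB97M-V/def2-TZVP//B3LYP-D3(BJ)/def2-SVP in the gas phase was 5.5 kcal/mol too high.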